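Start with the groups on the ring of `CC(C)[n:3]1[n:6][c:2](C)[o:5][c:7]1=O`: an isopropyl group sits on N3, a methyl group sits on C2, and C7 carries a carbonyl oxygen outside the ring. The whole change as drawn is `CC(C)[n:3]1[n:6][c:2](C)[o:5][c:7]1=O>>CC(C)[N-:3][N+:6]#[C:2]C.O=[C:7]=[O:5]`. As drawn, from left to right, this step is a loss of carbon dioxide from a 1,3,4-oxadiazol-2(3H)-one to a nitrile imine.

The reactant is a five-membered ring made of two nitrogens, two carbons and one oxygen. Going round it, N3 is joined to N6, N6 to C2, C2 to O5, O5 to C7, and C7 back to N3. C7 stands between O5 and N3, with the carbonyl oxygen as its third neighbour. N6 bears no substituent, and neither does O5.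

Two bonds of the ring break in this step. C2-O5 breaks, and so does N3-C7, the bond from the nitrogen bearing the isopropyl group to the carbonyl carbon. No bond forms between atoms that were unconnected in the ring. The two breaks cut the ring into two fragments: C7 departs with O5 and the carbonyl oxygen, while C2, N6 and N3 remain as an open chain.

In the small fragment, `O=[C:7]=[O:5]`, C7-O5 rises to a double bond, and C7 now has a double bond to each of its two oxygens. In the chain, `C[C:2]#[N+:6][N-:3]C(C)C`, C2-N6 is drawn as a triple bond, with the methyl group still on C2 and a formal positive charge on N6. N3 keeps its isopropyl group and carries a formal negative charge.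

Geometries from B3LYP-D3(BJ)/def2-SVP; on them electronic energies in the gas phase, barriers from the reactant at its lowest located minimum. This step's barrier is 54.9 kcal/mol at B3LYP/def2-SVP and 54.9 kcal/mol at B3LYP-D3(BJ)/def2-SVP: it moves by 0.0 kcal/mol. Its class, 83 steps computed alike, has a median of +0.1 kcal/mol for that change, with eight of ten from -0.2 kcal/mol to +0.2 kcal/mol: this step lies inside that span. The class's median move, +0.1 kcal/mol, is small: what counts on a next step of this class computed alike is the allowance: the barrier at B3LYP/def2-SVP with the median added came within 0.3 kcal/mol of the barrier at B3LYP-D3(BJ)/def2-SVP in eight of ten or more of these steps. For this step too the sum came within the allowance: 55.0 kcal/mol, 0.1 kcal/mol from its barrier at B3LYP-D3(BJ)/def2-SVP; with nothing added the two barriers lie 0.0 kcal/mol apart; this step is itself among the 83 steps counted.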